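`C[C:1](=[S:5])[O:4][c:9]1ccccc1Oc1ccccc1>>C[C:1]([S:5][c:9]1ccccc1Oc1ccccc1)=[O:4]`

`C[C:1](=[S:5])[O:4][c:9]1ccccc1-c1cccc(Cl)c1>>C[C:1]([S:5][c:9]1ccccc1-c1cccc(Cl)c1)=[O:4]`

The pair shown is made of two reactions of a single class: each time, from left to right as drawn, a 1,3 shift of an aryl group from oxygen to sulfur in O-aryl thiono compounds.

The phenoxy member and the 3-chlorophenyl member share one reacting core. On the left-hand side of each stands a thiocarbonyl compound: C1 carries a methyl group, a double bond to S5 and a single bond to O4, and O4 links C1 to C9, a carbon of a benzene ring. On the right-hand side of each stands the isomeric thioester, in which S5 links C1 to C9 and O4 is a carbonyl oxygen on C1. The right-hand side has the C9-S5 bond, which is absent on the left-hand side, and the C9-O4 bond is gone. O4-C1 rises to a double bond, and C1-S5 drops to a single bond. The one group that is changed stands on the ring carbon next to C9, on both sides of each reaction. In the phenoxy member, that ring carbon bears a phenoxy group, whose oxygen atom joins it to a second benzene ring. In the 3-chlorophenyl member, it bears a 3-chlorophenyl group, a second benzene ring attached directly through a carbon-carbon bond, with a chlorine atom meta to that bond.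

For both members the reaction energy is taken between the reactant and the product, each at its lowest located minimum, right-hand side less left-hand side; gas phase and electronic energy are common to the four reaction energies; the four numbers rest on the structures optimised at B3LYP-D3(BJ)/def2-SVP; lower means further towards the negative; at 1.0 kcal/mol or less apart, two reaction energies are too close to call. The phenoxy member's reaction energy at B3LYP-D3(BJ)/def2-SVP amounts to -11.9 kcal/mol, the 3-chlorophenyl member's to -9.3 kcal/mol; the phenoxy member's reaction energy is the lower of the two, by 2.6 kcal/mol. Taken at B3LYP-D3(BJ)/def2-TZVP, the reaction energy is -14.4 kcal/mol in the phenoxy member's case and -12.1 kcal/mol in the 3-chlorophenyl member's; the difference comes to 2.3 kcal/mol, and the lower value belongs to the phenoxy member. On paper, the 3-chlorophenyl member's reaction forwards and the phenoxy member's backwards add up to an exchange, whose energy is the 3-chlorophenyl member's reaction energy less the phenoxy member's. From B3LYP-D3(BJ)/def2-SVP to B3LYP-D3(BJ)/def2-TZVP, -2.5 kcal/mol is the shift of the phenoxy member's reaction energy and -2.8 kcal/mol that of the 3-chlorophenyl member's; the difference was +2.6 kcal/mol and becomes +2.3 kcal/mol: a change of 0.3 kcal/mol. In this class, where 160 pairs of 145 reactions are counted, by size, reaction energies shift by 2.4 kcal/mol in the median and differences change by 0.1 kcal/mol; eight in ten differences change by no more than 0.4 kcal/mol; ranking is possible at B3LYP-D3(BJ)/def2-SVP for 60 pairs: at B3LYP-D3(BJ)/def2-TZVP the ranking comes out the same in 51, opposite in none, too close to call in 9; the pairs counted for the class include this pair. If a further pair from the class is to be judged, the difference at B3LYP-D3(BJ)/def2-SVP is kept as the estimate at B3LYP-D3(BJ)/def2-TZVP, with 0.4 kcal/mol either way covering eight cases out of ten; of the 60 ranked pairs the ranking survives in 51; one reaction energy alone shifts by 2.4 kcal/mol in the median, at least double the 0.1 kcal/mol of a difference; what is measured is the change of level, not the error of either level. This pair: a change of 0.3 kcal/mol in the difference, within the 0.4 kcal/mol that covers eight pairs in ten; the phenoxy member stays the lower member, at B3LYP-D3(BJ)/def2-SVP and at B3LYP-D3(BJ)/def2-TZVP.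

How often such an estimate holds was counted on some computed cases of the class; for further cases it may hold less often.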